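Which bonds change between the labelled atoms in `COc1ccc([C:8](=[O:5])[CH:4]=[C:7]=[O:3])cc1.C[C:2]#[CH:6]>>COc1ccc(-[c:8]2[o:5][c:2](C)[cH:6][c:7](=[O:3])[cH:4]2)cc1`, and how high is the barrier of this step?

In `COc1ccc([C:8](=[O:5])[CH:4]=[C:7]=[O:3])cc1`, C8 carries a phenyl ring with a methoxy group para to it, and it also bears the carbonyl oxygen O5 and the carbon C4. C4 bears one hydrogen and stands next to the ketene carbon C7, which holds O3. In the alkyne `C[C:2]#[CH:6]`, C2 carries a methyl group and C6 carries a hydrogen.

The step drawn here, read from left to right, is a [4+2] cycloaddition of an alpha-oxoketene with an alkyne to a 4H-pyran-4-one.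

Two bonds form. O5-C2 is a new bond that joins the carbonyl oxygen to the alkyne carbon with the methyl group. C7-C6 is the other new bond, and it joins the ketene carbon to the alkyne carbon with the hydrogen. Along the chain from O5 to C7, O5-C8 drops to a single bond, C8-C4 rises to a double bond, and C4-C7 drops to a single bond. C2-C6, a triple bond in the alkyne, is drawn as a double bond in the product. C7-O3 is drawn as a double bond on both sides of the arrow. Every atom of the two reactants ends up in the one product.

The product `COc1ccc(-[c:8]2[cH:4][c:7](=[O:3])[cH:6][c:2](C)[o:5]2)cc1` holds a new six-membered ring with one oxygen atom in it. The ring oxygen O5 links C8, which keeps the substituted phenyl ring, to C2, which keeps the methyl group. C7 is now a ring carbonyl carbon between C4 and C6, each of which bears one hydrogen.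

Gas phase, electronic energies, barriers from the separated molecules; the geometries come from B3LYP-D3(BJ)/def2-SVP.

The barrier of this step: 12.7 kcal/mol at B3LYP-D3(BJ)/def2-SVP; 16.2 kcal/mol at B3LYP-D3(BJ)/def2-TZVP; the move, +3.5 kcal/mol.

Eight of ten of the 127 steps of its class computed alike show a move between +2.9 kcal/mol and +4.1 kcal/mol, with a median of +3.4 kcal/mol: this step lies inside that span.

What to allow for on a next step of this class computed alike: 0.7 kcal/mol around the barrier at B3LYP-D3(BJ)/def2-SVP with the class's median added, as in eight of ten or more of these steps.

For this step too the sum came within the allowance: 16.1 kcal/mol, 0.1 kcal/mol from its barrier at B3LYP-D3(BJ)/def2-TZVP; with nothing added the two barriers lie 3.5 kcal/mol apart; this step is itself among the 127 steps counted.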